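In `Br[C:2]#[N+:1][O-:9]`, bromine sits on C2, C2 is bonded to N1, and N1 carries O9. In `C[C:7](c1cccc(Cl)c1)=[CH2:3]`, C7 bears a methyl group and a meta-chlorophenyl ring, while C3 is a methylene end. The step as drawn is `Br[C:2]#[N+:1][O-:9].C[C:7](c1cccc(Cl)c1)=[CH2:3]>>C[C@:7]1(c2cccc(Cl)c2)[C:2](Br)=[N:1][O:9][CH2:3]1`. As drawn, from left to right, this step is a 1,3-dipolar cycloaddition of a nitrile oxide to an alkene. Two bonds form, C2-C7 and O9-C3, and the reacting atoms form a ring of five atoms at the transition state. C7-C3 drops to a single bond.

The forecaster reasoned that joining C2 to C7 would place the new carbon-carbon bond at the substituted end of the alkene. The forecaster argued that the bromine on C2 would press against the methyl and aryl groups on C7. It reasoned that this approach would be the less favoured regiochemistry, and it expected a barrier above that of the usual approach. For the overall change, the forecaster reasoned that trading a carbon-carbon pi bond and one nitrile pi bond for two new single bonds should release a great deal of energy. It expected the groups on C7 to cost too little to offset that trade.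

How high is the climb? A number for it needs a convention: unless something else is named, an energy here is an electronic energy at ωB97M-V/def2-TZVP on geometries from B3LYP-D3(BJ)/def2-SVP in the gas phase and a barrier is counted from the separated molecules. The calculation gives a barrier that comes to 10.6 kcal/mol in electronic energy above the separated molecules at ωB97M-V/def2-TZVP//B3LYP-D3(BJ)/def2-SVP in the gas phase. The blind forecast of 16.0 kcal/mol for the barrier in electronic energy above the separated molecules at ωB97M-V/def2-TZVP//B3LYP-D3(BJ)/def2-SVP in the gas phase proved 5.4 kcal/mol too high.

The kinds of energy now take their turn. Zero-point energy enters first, and the step shows a barrier that comes to 11.3 kcal/mol in electronic energy with zero-point energy above the separated molecules at ωB97M-V/def2-TZVP//B3LYP-D3(BJ)/def2-SVP in the gas phase. Enthalpy brings a barrier that comes to 10.5 kcal/mol in enthalpy above the separated molecules at ωB97M-V/def2-TZVP//B3LYP-D3(BJ)/def2-SVP in the gas phase. Free energy brings a barrier that comes to 24.0 kcal/mol in free energy (harmonic, 1 atm) above the separated molecules at ωB97M-V/def2-TZVP//B3LYP-D3(BJ)/def2-SVP in the gas phase. The treatment of the low modes leads to a barrier that comes to 24.2 kcal/mol in free energy (low modes after Grimme, 1 atm) above the separated molecules at ωB97M-V/def2-TZVP//B3LYP-D3(BJ)/def2-SVP in the gas phase. The standard state is the reference concentration at which a free energy is counted: for dissolved molecules, a fixed molarity in place of a fixed gas pressure. On that footing, the harmonic treatment gives a barrier that comes to 22.1 kcal/mol in free energy (harmonic, 1 M) above the separated molecules at ωB97M-V/def2-TZVP//B3LYP-D3(BJ)/def2-SVP in the gas phase. The treatment of the low modes then gives a barrier that comes to 22.3 kcal/mol in free energy (low modes after Grimme, 1 M) above the separated molecules at ωB97M-V/def2-TZVP//B3LYP-D3(BJ)/def2-SVP in the gas phase.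

The barrier also depends on the method applied to the fixed structures. Level after level on the same structures (the saddle point and the minima on both sides, from B3LYP-D3(BJ)/def2-SVP), the barrier in electronic energy above the separated molecules in the gas phase reads 5.7 kcal/mol at B3LYP-D3(BJ)/def2-SVP, 9.8 kcal/mol at M06-2X/6-31G(d), 8.5 kcal/mol at PBE0-D3(BJ)/def2-TZVP, 13.2 kcal/mol at ωB97X-D/def2-TZVP and 10.6 kcal/mol at ωB97M-V/def2-TZVP. The geometry's own method serves as the reference for the next comparison. Set against B3LYP-D3(BJ)/def2-SVP, M06-2X/6-31G(d)//B3LYP-D3(BJ)/def2-SVP raises the barrier, counted from the separated molecules, by 4.1 kcal/mol; both barriers are in electronic energy in the gas phase. Next, set against B3LYP-D3(BJ)/def2-SVP, PBE0-D3(BJ)/def2-TZVP//B3LYP-D3(BJ)/def2-SVP raises the barrier, counted from the separated molecules, by 2.8 kcal/mol; both barriers are in electronic energy in the gas phase. Finally, set against B3LYP-D3(BJ)/def2-SVP, ωB97X-D/def2-TZVP//B3LYP-D3(BJ)/def2-SVP raises the barrier, counted from the separated molecules, by 7.5 kcal/mol; both barriers are in electronic energy in the gas phase.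

Two solvents enter last, each with two continuum models. First, the barrier, counted from the separated molecules, rises by 1.9 kcal/mol on the way from the gas phase into a conductor-like polarizable continuum model of acetonitrile, at B3LYP-D3(BJ)/def2-SVP, in electronic energy. Next, the barrier, counted from the separated molecules, rises by 1.1 kcal/mol on the way from the gas phase into the SMD (solvation model based on density) continuum model of acetonitrile, at B3LYP-D3(BJ)/def2-SVP, in electronic energy. For the second solvent, the barrier, counted from the separated molecules, moves by 1.0 kcal/mol on the way from the gas phase into a conductor-like polarizable continuum model of toluene, at B3LYP-D3(BJ)/def2-SVP, in electronic energy: the two values count as about the same. Finally, the barrier, counted from the separated molecules, rises by 1.1 kcal/mol on the way from the gas phase into the SMD (solvation model based on density) continuum model of toluene, at B3LYP-D3(BJ)/def2-SVP, in electronic energy.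

The step ends in a -55.0 kcal/mol reaction energy in electronic energy between the separate, relaxed molecules of the two sides at ωB97M-V/def2-TZVP//B3LYP-D3(BJ)/def2-SVP in the gas phase. The blind forecast of -45.0 kcal/mol for the reaction energy in electronic energy between the separate, relaxed molecules of the two sides at ωB97M-V/def2-TZVP//B3LYP-D3(BJ)/def2-SVP in the gas phase proved 10.0 kcal/mol too high. The path shows a -49.5 kcal/mol reaction energy in electronic energy between the minima at the two ends of the path at ωB97M-V/def2-TZVP//B3LYP-D3(BJ)/def2-SVP in the gas phase. The same path shows a -39.8 kcal/mol reaction energy in electronic energy between the minima at the two ends of the path at B3LYP-D3(BJ)/def2-SVP in the gas phase.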